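`c1ccc(O[C:1]([CH:9]=[C:8]=[O:7])=[O:6])cc1.CC[CH:10]=[O:3]>>CC[C@@H:10]1[O:6][C:1](Oc2ccccc2)=[CH:9][C:8](=[O:7])[O:3]1`

`c1ccc(O[C:1]([CH:9]=[C:8]=[O:7])=[O:6])cc1.FC(F)(F)[CH:10]=[O:3]>>FC(F)(F)[C@@H:10]1[O:6][C:1](Oc2ccccc2)=[CH:9][C:8](=[O:7])[O:3]1`

Taken from left to right as drawn, the one reaction is a [4+2] cycloaddition of an alpha-oxoketene with a carbonyl compound to a 1,3-dioxin-4-one and so is the other.

Both the ethyl member and the trifluoromethyl member have the same molecule on the left-hand side: a ketene in which C8 is double-bonded to O7 and to C9, with C9 joined to C1, the ester carbon that holds the carbonyl oxygen O6 and a phenoxy group. Beside it stands an aldehyde, whose carbon C10 carries one hydrogen and is double-bonded to O3. In the ethyl member that aldehyde is propanal; in the trifluoromethyl member it is trifluoroacetaldehyde. Each right-hand side is one molecule, a six-membered ring running through C10, O6, C1, C9, C8 and O3 and back to C10. Two bonds form in both reactions: O6-C10 and C8-O3. No pair of atoms ends unbonded. C10-O3 drops to a single bond, O6-C1 drops to a single bond, and C9-C8 drops to a single bond. C1-C9 rises to a double bond. The one group that is changed sits on C10: ethyl in one member, trifluoromethyl in the other. On the left-hand side it stands on the aldehyde carbon, directly on an atom whose bonds change. On the right-hand side it stands on that same atom, now the ring carbon between O3 and O6.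

Lower means further towards the negative; at 1.0 kcal/mol or less apart, two reaction energies are too close to call; structures are not part of the comparison: reactants and products are those of B3LYP-D3(BJ)/def2-SVP, and so are the harmonic frequencies; right-hand side less left-hand side, taken between the separate, relaxed molecules of the two sides: that is either member's reaction energy; the reaction energies compared come from the single level B3LYP-D3(BJ)/def2-SVP, for the gas phase; the conditions behind a free energy are an ideal gas at 1 atm for each molecule, and 298.15 K; two molecules end as one in both reactions: translation and rotation are given up for vibration, a loss of entropy that the free energy counts and the electronic energy does not.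

In electronic energy the ethyl member shows a reaction energy of -21.6 kcal/mol, the trifluoromethyl member one of -24.5 kcal/mol; the difference comes to 2.9 kcal/mol, and the lower value belongs to the trifluoromethyl member.

The ethyl member has a reaction energy of -2.8 kcal/mol in free energy, the trifluoromethyl member one of -4.7 kcal/mol; the difference comes to 1.9 kcal/mol, and the lower value belongs to the trifluoromethyl member.

On paper, the trifluoromethyl member's reaction forwards and the ethyl member's backwards add up to an exchange, whose energy is the trifluoromethyl member's reaction energy less the ethyl member's.

The shifts from electronic energy to free energy are +18.8 kcal/mol (the ethyl member) and +19.8 kcal/mol (the trifluoromethyl member); with its sign, the difference is -2.9 kcal/mol before and -1.9 kcal/mol after the change, 1.0 kcal/mol apart.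

In this class, where 824 pairs of 468 reactions are counted, a pair's difference changes by a median of 0.4 kcal/mol, against 19.7 kcal/mol for a reaction energy alone, both as sizes; in eight pairs out of ten the change is 0.8 kcal/mol or less; a lower member is named in electronic energy in 551 pairs; in free energy that member stays lower in 498, gives way in 3, and the call is too close in 50; that count includes this pair.

If a further pair from the class is to be judged, the difference in free energy can be put equal to the one in electronic energy, a rule that is off by 0.8 kcal/mol or less eight times out of ten; of the 551 ranked pairs the ranking survives in 498; the 0.4 kcal/mol of a difference compares with 19.7 kcal/mol for a reaction energy on its own: at least double; the accuracy of the harmonic treatment is not what these counts test.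

The rule, applied to this pair, misses by 1.0 kcal/mol, outside the 0.8 kcal/mol allowed; and the trifluoromethyl member keeps the lower reaction energy from electronic energy to free energy.

How often such an estimate holds was counted on some computed cases of the class; for further cases it may hold less often.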